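Start with what sits on the reacting atoms in `C[N-:5][N+:3]#[C:9]C(F)(F)F.C[C:2](C)=[CH:6]CC#N>>C[N:5]1[N:3]=[C:9](C(F)(F)F)[C:2](C)(C)[C@H:6]1CC#N`. C9 carries the trifluoromethyl group and N5 carries a methyl group. On the other partner, C2 bears two methyl groups, while C6 bears a hydrogen and a short chain ending in the cyano group. What has to happen? C9-C2 forms and N5-C6 forms in the same step, N3-C9 drops from a triple to a double bond, and C2-C6 drops to a single bond. The product ring holds five atoms.

As drawn, from left to right, this step is a 1,3-dipolar cycloaddition of a nitrile imine to an alkene.

What would you guess from the drawing alone? The forecaster reasoned that the trifluoromethyl group would lower the dipole's orbitals and ease the meeting with the methyl-substituted alkene. It reasoned that C9 would pay a price on reaching the gem-dimethyl carbon C2. The new quaternary centre should slow the bond formation as well. The forecaster expected a barrier somewhat above that of a cycloaddition free of this penalty. For the whole step, two pi bonds should give way to two sigma bonds and the dipole should be quenched. The forecaster expected a steep descent, trimmed by the quaternary carbon and the trifluoromethyl group.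

Now to the numbers. From here on, energies are given in electronic energy at ωB97M-V/def2-TZVP//B3LYP-D3(BJ)/def2-SVP in the gas phase and a barrier is counted from the separated molecules, unless something else is named. How high is the climb? The calculation finds a barrier of 6.2 kcal/mol above the separated molecules, in electronic energy at ωB97M-V/def2-TZVP//B3LYP-D3(BJ)/def2-SVP in the gas phase. Concerning that height, the blind forecast of 14.0 kcal/mol for the barrier in electronic energy above the separated molecules at ωB97M-V/def2-TZVP//B3LYP-D3(BJ)/def2-SVP in the gas phase lies 7.8 kcal/mol over the calculated value.

But which number do you call the barrier? Begin with the vibrations, where the next entry is a barrier of 7.2 kcal/mol above the separated molecules, in electronic energy with zero-point energy at ωB97M-V/def2-TZVP//B3LYP-D3(BJ)/def2-SVP in the gas phase. For the enthalpy you get a barrier of 6.6 kcal/mol above the separated molecules, in enthalpy at ωB97M-V/def2-TZVP//B3LYP-D3(BJ)/def2-SVP in the gas phase. Free energy brings a barrier of 23.0 kcal/mol above the separated molecules, in free energy (harmonic, 1 atm) at ωB97M-V/def2-TZVP//B3LYP-D3(BJ)/def2-SVP in the gas phase.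

What about the soft vibrations? The treatment of low modes after Grimme places each vibration's entropy between that of a harmonic oscillator and that of a free rotor, the softer the vibration the closer to the rotor, and it leaves zero-point energy and enthalpy harmonic. With that treatment you arrive at a barrier of 22.4 kcal/mol above the separated molecules, in free energy (low modes after Grimme, 1 atm) at ωB97M-V/def2-TZVP//B3LYP-D3(BJ)/def2-SVP in the gas phase. Switch the standard state and the harmonic figure becomes a barrier of 21.1 kcal/mol above the separated molecules, in free energy (harmonic, 1 M) at ωB97M-V/def2-TZVP//B3LYP-D3(BJ)/def2-SVP in the gas phase. The same switch with the low modes treated after Grimme leaves you with a barrier of 20.5 kcal/mol above the separated molecules, in free energy (low modes after Grimme, 1 M) at ωB97M-V/def2-TZVP//B3LYP-D3(BJ)/def2-SVP in the gas phase.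

Where do you start counting? Move the zero and you have a barrier of 13.4 kcal/mol above the complex of the two partners, in electronic energy at ωB97M-V/def2-TZVP//B3LYP-D3(BJ)/def2-SVP in the gas phase. Its free-energy counterpart is a barrier of 16.5 kcal/mol above the complex of the two partners, in free energy (harmonic, 1 atm) at ωB97M-V/def2-TZVP//B3LYP-D3(BJ)/def2-SVP in the gas phase. Counted from the complex of the two partners the barrier in electronic energy at B3LYP-D3(BJ)/def2-SVP in the gas phase is 10.5 kcal/mol higher than counted from the separated molecules. Keep basis-set superposition in mind: with a double-zeta basis, partners that sit close use each other's basis functions, so the complex and the saddle point both come out a few kcal/mol too low relative to the separated molecules.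

Where does the step lead?

The path shows a reaction energy of -63.4 kcal/mol between the minima at the two ends of the path, in electronic energy at ωB97M-V/def2-TZVP//B3LYP-D3(BJ)/def2-SVP in the gas phase.

The geometry method shows a reaction energy of -56.9 kcal/mol between the minima at the two ends of the path, in electronic energy at B3LYP-D3(BJ)/def2-SVP in the gas phase.

The step shows a reaction energy of -74.4 kcal/mol between the separate, relaxed molecules of the two sides, in electronic energy at ωB97M-V/def2-TZVP//B3LYP-D3(BJ)/def2-SVP in the gas phase.

The blind forecast of -47.0 kcal/mol for the reaction energy in electronic energy between the separate, relaxed molecules of the two sides at ωB97M-V/def2-TZVP//B3LYP-D3(BJ)/def2-SVP in the gas phase lies 27.4 kcal/mol over the calculated value.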